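`COC(=O)[N-:9]/[N+:6](C)=[N:8]/C.COC(=O)[CH:2]=[CH2:1]`

The bonds to be made are N8-C2 and N9-C1, and the labels that name them stand in the reaction as drawn: `COC(=O)[N-:9]/[N+:6](C)=[N:8]/C.COC(=O)[CH:2]=[CH2:1]>>COC(=O)[N:9]1[N:6](C)[N:8](C)[C@H:2](C(=O)OC)[CH2:1]1`. The step drawn here, read from left to right, is a 1,3-dipolar cycloaddition of an azimine to an alkene. On the left stand two molecules. The azimine `COC(=O)[N-:9]/[N+:6](C)=[N:8]/C` is an open chain of three nitrogen atoms, N9, N6 and N8. N6, in the middle of the chain, carries a methyl group and the formal positive charge. N8 carries a methyl group of its own and is joined to N6 by a double bond. N9, at the other end of the chain, carries the formal negative charge and a methoxycarbonyl group. The alkene `COC(=O)[CH:2]=[CH2:1]` is methyl acrylate: C2 bears one hydrogen and a methoxycarbonyl group, and C1 is the methylene end. On the right stands one molecule, `COC(=O)[N:9]1[N:6](C)[N:8](C)[C@H:2](C(=O)OC)[CH2:1]1`, a five-membered ring of three nitrogen atoms and two carbon atoms, with no formal charge on any atom. N8-C2 forms between the methyl-bearing nitrogen and the carbon that bears the ester group. N9-C1 forms between the acylated nitrogen and the methylene end, and this new bond closes the ring. No atom leaves its partner entirely: N8-N6 drops to a single bond, and C2-C1 drops to a single bond. C2 is a stereocentre in the product, drawn with one configuration, and its four substituents are N8, C1, the methoxycarbonyl group and hydrogen. A reaction energy is the difference between the separate, relaxed molecules of the two sides; the comparison is of electronic energies in the gas phase; the geometries come from B3LYP-D3(BJ)/def2-SVP and stay the same at both levels. This step's reaction energy is -32.0 kcal/mol at B3LYP/def2-SVP and -40.7 kcal/mol at B3LYP-D3(BJ)/def2-SVP: a shift of -8.7 kcal/mol. In this class, with 232 steps counted, the median shift is -9.4 kcal/mol, with eight of ten between -10.9 kcal/mol and -7.8 kcal/mol; this step, one of those counted, lies inside that span. For a further step of this class, take 9.4 kcal/mol off its reaction energy at B3LYP/def2-SVP to estimate the one at B3LYP-D3(BJ)/def2-SVP, with a margin of 1.6 kcal/mol (how far the span above reaches from its median); the margin tells how well the one level can stand in for the other in this class, not how accurate either is. Worked on this step, -32.0 kcal/mol less 9.4 kcal/mol makes -41.4 kcal/mol; at B3LYP-D3(BJ)/def2-SVP the calculation gives -40.7 kcal/mol; the difference, 0.7 kcal/mol, is inside the margin.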